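What could the forecaster see, and what could it not? The forecaster could see the structures, the bonds that change, the level and the medium; it could see no number of the calculation.

The step on the page is `C=[CH:7][O:6][C:2](=O)[NH:8]C>>C=[CH:7][NH:8]C.O=[C:2]=[O:6]`. O6 links C2 to the vinyl carbon C7. N8 carries a methyl group and sits on C2, which also bears a carbonyl oxygen. To reach the products, a new bond N8-C7 forms, C7-O6 breaks and C2-N8 breaks. C2-O6 gains double-bond character, and that fragment leaves as carbon dioxide. At the transition state the reacting atoms C2, O6, C7 and N8 form a ring of four atoms. What can a drawing leave open? It leaves open how much the step costs, how long the changing bonds are at the transition state and how far each has come.

The forecaster reasoned that this shift among four atoms would be costly. The nitrogen lone pair would have to add to an unactivated alkene carbon while two bonds broke. The conjugation between N8 and the carbonyl would also have to be given up. The release of carbon dioxide should help the overall energy, but it should do little for the barrier. The forecaster concluded that poor orbital alignment in the ring would govern the barrier. The forecaster expected the changing bonds to be partly made or partly broken at the transition state. The forecaster reasoned that the strong conjugated bond C2-N8 would be stretched but still partly intact. It expected N8-C7 to be somewhat longer, with C7 only starting to pyramidalise. The forecaster concluded that the transition state would sit centrally between reactant and products.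

Energies come first, and they need a convention: barriers are counted from the minimum at the reactant end of the path; unless something else is named they are given in electronic energy, in the gas phase, at M06-2X/def2-TZVP//B3LYP-D3(BJ)/def2-SVP. How do the two ends of the step compare? The calculation gives a reaction energy of -10.3 kcal/mol in electronic energy between the minima at the two ends of the path at M06-2X/def2-TZVP//B3LYP-D3(BJ)/def2-SVP in the gas phase. And what stands between them? The step carries a 57.7 kcal/mol barrier in electronic energy above the minimum at the reactant end of the path at M06-2X/def2-TZVP//B3LYP-D3(BJ)/def2-SVP in the gas phase. The blind forecast of 42.0 kcal/mol for the barrier in electronic energy above the minimum at the reactant end of the path at M06-2X/def2-TZVP//B3LYP-D3(BJ)/def2-SVP in the gas phase came out 15.7 kcal/mol too low.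

Now the geometry, bond by bond. Where does the new bond have to arrive? The path ends with N8-C7 at 1.39 Å at the product end of the path. How far off is it at the crucial point? The optimised structure has N8-C7 at 1.79 Å at the transition state. The forecast of 2.00 Å for N8-C7 came out 0.21 Å too long.

What of the carbon-nitrogen bond that has to break? The path starts with C2-N8 at 1.37 Å at the reactant end of the path, and the transition state brings C2-N8 at 1.50 Å at the transition state. The forecast of 1.90 Å for C2-N8 came out 0.40 Å too long. The remaining breaking bond begins with C7-O6 at 1.37 Å at the reactant end of the path, and the same point on the path brings C7-O6 at 1.73 Å at the transition state.

The next questions call for a definition: charges are IAO charges and bond orders are Wiberg bond orders in the IAO basis, at B3LYP-D3(BJ)/def2-SVP. What do the three bonds carry at the transition state? The structure has a bond order of 0.56 for N8-C7 at the transition state, a bond order of 0.54 for C7-O6 and a bond order of 0.83 for C2-N8. The carbon dioxide fragment has a bond order of 1.28 for C2-O6.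

Has charge moved as well? The path starts with a charge of -0.35 e on N8 at the reactant end of the path, and the transition state has a charge of -0.24 e on N8 at the transition state. For the oxygen, the pair is a charge of -0.32 e on O6 at the reactant end of the path and a charge of -0.40 e on O6 at the transition state.

How far has each bond come, then? N8-C7 has covered 49% of the way to its product bond order, and C7-O6 has covered 47% of the way to its product bond order. C2-N8 has covered 30% of the way to its product bond order. Which bonds move with which? Along the path N8-C7 and C7-O6 change together, and along the path C2-N8 lags behind N8-C7. Does the path pause anywhere? The path has a single stage. What remains is the overall position of the transition state. On average the three forming and breaking bonds stand at 42% of their change in bond order at the transition state. The blind forecast that the transition state would be central holds: this is a central transition state.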